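Which bonds have to be made and broken, label by label, in `c1ccc([N+:2](=[CH2:3])[O-:9])cc1.C[C:5]#[C:1]Br>>C[C:5]1=[C:1](Br)[O:9][N:2](c2ccccc2)[CH2:3]1`? As drawn, from left to right, this step is a 1,3-dipolar cycloaddition of a nitrone to an alkyne.

Two bonds have to be made: C3-C5 and O9-C1. Neither partner loses an atom or a group, and every atom on the left of the arrow turns up on the right.

The nitrone brings a chain of three atoms to the reaction: C3, N2 and O9. C3 is a methylene end, carrying two hydrogens and joined to N2 by a double bond. N2 carries the formal plus charge and a phenyl ring. O9 carries the formal minus charge and is joined to N2 by a single bond. The alkyne brings two atoms, C5 and C1, joined by a triple bond. C5 carries a methyl group and C1 carries a bromine atom.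

Each alkyne carbon has its own substituent, and the reaction as drawn pairs the ends in one particular way: the methylene carbon C3 joins the methyl-bearing C5, and the oxygen O9 joins the bromine-bearing C1.

The two new bonds close a five-membered ring of C3, C5, C1, O9 and N2. In that ring N2-C3 drops to a single bond, and C5 and C1 are now joined by a double bond in place of the triple bond. Both formal charges are gone: N2 is a neutral nitrogen holding its phenyl ring, and O9 is a neutral oxygen bridging N2 and C1, while C1 keeps its bromine and C5 its methyl group.

Counted from the separated molecules: electronic energies, gas phase, geometries from B3LYP-D3(BJ)/def2-SVP throughout. This step's barrier is 7.0 kcal/mol at B3LYP-D3(BJ)/def2-SVP and 10.5 kcal/mol at B3LYP-D3(BJ)/def2-TZVP: it moves by +3.5 kcal/mol. That move has a median of +4.6 kcal/mol in its class (194 steps computed alike) and runs from +3.8 kcal/mol to +5.4 kcal/mol in eight of ten: this step lies under the lower end of that span. In eight of ten or more of these steps the class's median, added to the barrier at B3LYP-D3(BJ)/def2-SVP, gave the barrier at B3LYP-D3(BJ)/def2-TZVP to within 0.8 kcal/mol: on a next step of the class computed alike allow for that much. For this step the sum did not come within the allowance: 11.6 kcal/mol, 1.1 kcal/mol from its barrier at B3LYP-D3(BJ)/def2-TZVP.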